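`C=C/[CH:7]=[CH:8]\[CH:1]=[CH:5]/[CH2:9]c1ccoc1>>C=C[CH2:7]/[CH:8]=[CH:1]\[CH:5]=[CH:9]\c1ccoc1`

`C=C/[CH:7]=[CH:8]\[CH:1]=[CH:5]/[CH2:9]C(OC)OC>>C=C[CH2:7]/[CH:8]=[CH:1]\[CH:5]=[CH:9]\C(OC)OC`

Read from left to right, both reactions drawn here are of one class: each is a [1,5]-sigmatropic hydrogen shift.

What stays the same in the 3-furyl member and the dimethoxymethyl member is the carbon chain. Each reactant is a conjugated triene: a terminal vinyl group stands on C7, the double bonds C7-C8 and C1-C5 continue the chain, and C5 is joined to the saturated carbon C9, which carries H9. In both members, a new bond H9-C7 forms in the same step as H9-C9 breaks. H9 leaves C9 and ends on C7. As drawn, C9-C5 and C1-C8 each rise to a double bond, and C5-C1 and C8-C7 each drop to a single bond. The one group that differs stands on C9, an atom that loses its bond to H9. In the 3-furyl member it is a furan ring, joined to C9 through a ring carbon one atom removed from the ring oxygen. In the dimethoxymethyl member it is a saturated carbon bearing one hydrogen and two methoxy groups. Each product has a saturated C7 between the vinyl group and a conjugated diene built from C1-C8 and C9-C5, with the varied group on C9 at the end of that diene.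

A gap is called only where it is larger than 1.0 kcal/mol; one set of geometries, from the gas phase, serves both media; a barrier means, for both members, the height above the reactant at its lowest located minimum; the kind of energy and the level stay the same throughout: electronic energy, at B3LYP-D3(BJ)/def2-SVP.

The barriers in the gas phase are 36.4 kcal/mol for the 3-furyl member and 39.3 kcal/mol for the dimethoxymethyl member: the 3-furyl member has the lower barrier, by 2.9 kcal/mol.

In a conductor-like polarizable continuum model of toluene the barrier is 36.9 kcal/mol for the 3-furyl member and 39.8 kcal/mol for the dimethoxymethyl member; the 3-furyl member's is the lower by 2.9 kcal/mol.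

With the change of medium the 3-furyl member's barrier moves by +0.5 kcal/mol and the dimethoxymethyl member's by +0.5 kcal/mol: taken as the dimethoxymethyl member's barrier less the 3-furyl member's, the gap is +2.9 kcal/mol before the change and after, the same to the tenth.

Over 243 counted pairs, made of 139 reactions of this class, by size, the median move is 0.3 kcal/mol for a barrier and 0.1 kcal/mol for a gap, and eight gaps of ten move by 0.2 kcal/mol or less; 113 of the pairs have a gap that is called in the gas phase: in the conductor-like model of toluene the order is kept in 109 of these, turned round in none and too close to call in 4; the class's count takes in this pair too.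

If a further pair of this class is in question, the gap in the gas phase stands for the gap in the conductor-like model of toluene, give or take 0.2 kcal/mol in eight cases of ten; a single barrier is another matter: its median move, 0.3 kcal/mol, is at least twice the gap's, 0.1 kcal/mol; how true the continuum model is lies outside these numbers.

With 0.0 kcal/mol, the move of this pair's gap lies within the allowance of 0.2 kcal/mol; and the order stands: the lower barrier is the 3-furyl member's in the gas phase and in the conductor-like model of toluene.

How often such an estimate holds was counted on some computed cases of the class; for further cases it may hold less often.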